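`O=[c:3]1[o:4][n:1][c:6](-[c:7]2cccc(-c3ccc(C(F)(F)F)cc3)c2)[o:9]1`

Start with the reactant as drawn, and ask what sits on each reacting atom. The ring is a five-membered dioxazolone. In it, N1 is bonded to O4 and to C6, O4 to the carbonyl carbon C3, and C3 to O9, which closes back onto C6. C3 also carries the exocyclic carbonyl oxygen. C6 carries the aryl carbon C7, and that aryl ring bears a further aryl ring with the trifluoromethyl group on it.

Here is the step: `O=[c:3]1[o:4][n:1][c:6](-[c:7]2cccc(-c3ccc(C(F)(F)F)cc3)c2)[o:9]1>>O=[C:3]=[O:4].FC(F)(F)c1ccc(-c2ccc[c:7]([N:1]=[C:6]=[O:9])c2)cc1`.

As drawn, from left to right, this step is a loss of carbon dioxide from a dioxazolone to an isocyanate (the Lossen type).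

What has to change? C7-N1 forms, and C7-C6, N1-O4 and C3-O9 break. C6-O9 rises to a double bond, and so does O4-C3.

So how high should the climb be? From the structures you would expect the aryl carbon to slide onto nitrogen as carbon dioxide leaves, all in one event. The forecaster reasoned that the barrier would be governed by the cost of stretching the nitrogen-oxygen bond and the ring carbon-oxygen bond before the new carbon-nitrogen bond had developed. It argued that the weakness of the nitrogen-oxygen bond should help, but that breaking these bonds all at once should cost energy.

And the overall energy? The forecaster expected it to be strongly negative, since carbon dioxide would be exceptionally stable and the isocyanate would be conjugated with its aryl ring.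

Now turn to the calculation. Unless something else is named, an energy here is an electronic energy at ωB97M-V/def2-TZVP on geometries from B3LYP-D3(BJ)/def2-SVP in the gas phase, and a barrier is counted from the minimum at the reactant end of the path.

What does the saddle point give you? The computed path has a barrier of 44.9 kcal/mol in electronic energy above the minimum at the reactant end of the path at ωB97M-V/def2-TZVP//B3LYP-D3(BJ)/def2-SVP in the gas phase.

The blind forecast of 33.0 kcal/mol for the barrier in electronic energy above the minimum at the reactant end of the path at ωB97M-V/def2-TZVP//B3LYP-D3(BJ)/def2-SVP in the gas phase was 11.9 kcal/mol too low.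

What happens if you keep the geometries and change the level? With the saddle point and the minima on both sides kept as optimised at B3LYP-D3(BJ)/def2-SVP, the barrier in electronic energy above the minimum at the reactant end of the path in the gas phase comes to 42.3 kcal/mol at B3LYP-D3(BJ)/def2-SVP, 41.6 kcal/mol at B3LYP/6-31G(d), 49.8 kcal/mol at PBE0-D3(BJ)/def2-SVP and 44.9 kcal/mol at ωB97M-V/def2-TZVP.

Take the shifts one at a time. Going from B3LYP-D3(BJ)/def2-SVP to B3LYP/6-31G(d)//B3LYP-D3(BJ)/def2-SVP, in electronic energy in the gas phase, moves the barrier, counted from the minimum at the reactant end of the path, by 0.7 kcal/mol, which counts as about the same.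

Next, going from B3LYP-D3(BJ)/def2-SVP to PBE0-D3(BJ)/def2-SVP//B3LYP-D3(BJ)/def2-SVP, in electronic energy in the gas phase, raises the barrier, counted from the minimum at the reactant end of the path, by 7.5 kcal/mol.

Where does the step lead you? The path shows a -44.3 kcal/mol reaction energy in electronic energy between the minima at the two ends of the path at B3LYP-D3(BJ)/def2-SVP in the gas phase.

The same path shows a -40.0 kcal/mol reaction energy in electronic energy between the minima at the two ends of the path at ωB97M-V/def2-TZVP//B3LYP-D3(BJ)/def2-SVP in the gas phase.

The blind forecast of -45.0 kcal/mol for the reaction energy in electronic energy between the minima at the two ends of the path at ωB97M-V/def2-TZVP//B3LYP-D3(BJ)/def2-SVP in the gas phase was 5.0 kcal/mol too low.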